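In `C[C-:9](C)[NH+:7]=[CH2:3].C[CH2:2]O>>C[C:9](C)([NH:7][CH3:3])[CH:2](C)O`, which bonds have to be made and broken, and how high is the barrier?

C9-C2 and C3-H2 have to be made, and C2-H2 has to be broken. A carbon-carbon bond forms, a carbon-hydrogen bond forms, a carbon-hydrogen bond breaks and a carbon-nitrogen double bond becomes a single bond: this pattern the step shares with the other members of its class, steps that start from two molecules, all from a public data set, all recomputed at one level. For the class it counts which bonds change and which of them share an atom, nothing else in the molecules; no member has more than 10 non-hydrogen atoms.

Take the nitrogen-bearing molecule from its methylene end. C3 is a methylene carbon, double-bonded to N7. N7 carries one hydrogen and a formal positive charge, and a single bond joins it to C9. C9 carries two methyl groups and a formal negative charge. The partner is ethanol. Its C2 is the methylene carbon, bearing the methyl group, the hydroxyl group and two hydrogens, one of which is the named H2.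

The two molecules become one through the new bond C9-C2, between the negatively charged carbon and the carbon of the alcohol. C2-H2 breaks, and the former H2 is bound to C3 in the new bond C3-H2. C3-N7 drops to a single bond. At the saddle point, C9, C2, H2, C3 and N7 form a ring of five atoms. In the product, C9 bears N7, C2 and the two methyl groups, C2 bears one hydrogen in place of two, C3 is a methyl group on N7, and no atom carries a formal charge.

Measured from the separated molecules, the two barriers share one level, B3LYP-D3(BJ)/def2-SVP, which also gave geometries and harmonic frequencies; each gas counts as ideal, 1 atm, 298.15 K; in this class two molecules meet at the saddle point. To the electronic barrier are added the changes in zero-point energy and thermal enthalpy and the entropy term, which is minus the temperature times the change in entropy. This step has an electronic barrier of 28.5 kcal/mol; in free energy it stands at 39.2 kcal/mol: a correction of +10.7 kcal/mol. Two molecules become one unit at the saddle point, so free motion turns into vibration: the entropy term alone comes to +12.4 kcal/mol. Counted over 64 of the class's steps, the correction has a median of +9.7 kcal/mol; the middle four fifths reach from +8.0 kcal/mol to +11.4 kcal/mol; the step told here lies inside that range. To estimate a further step of this class, add 9.7 kcal/mol to its electronic barrier and expect to be within 1.7 kcal/mol, as for at least four in five counted steps. The rule's answer for this step is 38.2 kcal/mol, the calculated barrier 39.2 kcal/mol; they part by 1.0 kcal/mol: inside the margin.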